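Look at the two structures with no number in hand. The reactant is `[H]/N=[C:7](/C)[CH2:8]/[N:9]=[N:2]/[H]` and the product is `[H]/N=[C:7](/C)[NH:2][N:9]=[CH2:8]`. The forecaster thought at once of a carbon that changes partners in a single event. What can you read off the drawings yourself? C7 holds a methyl group and an imino group on both sides. In the reactant it is bonded to the methylene carbon C8; in the product it is bonded to N2, the nitrogen that carries a hydrogen. So N2-C7 forms and C7-C8 breaks. The four reacting atoms C7, C8, N9 and N2 make up a ring of four at the transition state.

How high did the forecaster put the barrier? The forecaster reasoned that a ring this small would force awkward angles at the migrating carbon. It reasoned that this carbon would have to bridge both ends of the C8-N9-N2 unit at once. Against that cost, the forecaster argued that the imino group on C7 should stabilise the two partial bonds, and that the methyl group should help a little by donation. The forecaster held that N2 would take up the migrating carbon readily, since its lone pair was expected to come into conjugation in the product. The barrier was therefore expected to be high yet not prohibitive.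

And the look of the saddle point? The forecaster judged that the product should be the stabler side. It nevertheless expected a central transition state, and it guessed that the breaking bond would be slightly longer than the forming one.

Now the calculation. At the saddle point it gives lengths of 1.78 Å for N2-C7 and 2.03 Å for C7-C8 at the transition state. What do the bond orders mean here? Note that the bond orders are of Wiberg's kind, in the IAO basis and the charges are IAO charges, at B3LYP-D3(BJ)/def2-SVP on the data set's geometries. The calculation gives an N2-C7 bond order of 0.57 at the transition state and a C7-C8 bond order of 0.47. The two bonds that stay in the ring show a C8-N9 bond order of 1.25 and an N2-N9 bond order of 1.67. On how far the forming and breaking pair has come: the two forming and breaking bonds have made 52% of their change in bond order on average.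

Before you hear an energy, you need the convention: the level is B3LYP-D3/TZVP in the gas phase and the energies are given in electronic energy, unless something else is named; a barrier is counted from the reactant as the data set optimised it on its own. The energies are the RGD1 data set's own, at B3LYP-D3/TZVP; the set assigned the saddle point to this reaction with a trained classifier and reports no path followed from it at a DFT level; bond orders and charges are ours, at B3LYP-D3(BJ)/def2-SVP on the data set's geometries. The calculation gives a 54.7 kcal/mol barrier in electronic energy at B3LYP-D3/TZVP in the gas phase (above the reactant as the data set optimised it on its own). Between the two sides it gives a reaction energy of -19.1 kcal/mol in electronic energy at B3LYP-D3/TZVP in the gas phase (between the molecules of the two sides, each as the data set optimised it on its own). For the way back it gives a reverse barrier of 73.8 kcal/mol in electronic energy at B3LYP-D3/TZVP in the gas phase (above the product as the data set optimised it on its own).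

Now go through the guesses one at a time with me. On the height: the blind forecast of 40.0 kcal/mol for the barrier in electronic energy at B3LYP-D3/TZVP in the gas phase (above the reactant as the data set optimised it on its own) came out 14.7 kcal/mol too low. On the forming bond: the blind forecast of 1.95 Å for N2-C7 at the transition state came out 0.17 Å too long. On the breaking bond: the forecast of 2.05 Å for C7-C8 came out 0.02 Å too long, which counts as a hit. On the position of the saddle point: the blind forecast that the transition state would be central holds: the saddle point is central.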